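Two bonds have to change in `Fc1cccc(c1)CNc1c2cccc(c2[n:6]nn1)C(=O)N.[CH3:9][Cl:5]>>c1c2c([n+:6](nnc2NCc2cc(ccc2)F)[CH3:9])c(cc1)C(N)=O.[Cl-:5]`: N6-C9 forms and C9-Cl5 breaks. The substrate holds a six-membered ring with three nitrogen atoms, and a benzene ring shares an edge with it. In the product N6 carries the methyl group and a formal positive charge, and Cl5 stands alone as the chloride anion. The reactants are two neutral molecules; the products are a cation and an anion. In kind, the step is a substitution of halide by the ring nitrogen of a pyridine-type ring.

How high is the barrier of this step? A sceptic wants two things settled before trusting any figure. Which kind of energy is meant? From which zero is it counted?

The terms of the count come before any number: the zero is the isolated molecules, in gas-phase electronic energy, unless noted. Both geometries and energies stem from the neural network potential OrbMol v2. For the step as drawn, the computation shows a barrier of 38.1 kcal/mol, in electronic energy, above the separated molecules. The barrier comes from a single starting conformer.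

Is a bare electronic figure the whole answer, or does another kind of energy tell a different story? The treatment of low modes after Grimme gives each vibration an entropy between that of a harmonic oscillator and that of a free rotor, the softer the vibration the closer to the rotor, while zero-point energy and enthalpy stay harmonic. On that treatment the saddle point stands at a barrier of 50.6 kcal/mol, in free energy (1 atm, 298 K, Grimme's treatment of low modes), above the separate molecules. What is the size of the change of kind? Free energy instead of electronic energy raises the barrier counted from the separate molecules by 12.5 kcal/mol.

That leaves the zero. Must the two partners be counted as molecules apart, or can they be counted as one bound unit? The second choice has its own figure, namely a barrier of 42.3 kcal/mol, in electronic energy, above the two partners' complex. How much does the choice of zero matter? Counting from the two partners' complex instead of the separate molecules adds 4.2 kcal/mol to the electronic barrier. And the remaining combination of kind and zero? Here the calculation reports a barrier of 44.5 kcal/mol, in free energy, above the complex of the two partners. The potential aims to copy ωB97M-V/def2-TZVPD.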